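`CO[B:9](OC)[CH2:1][C:7]#[CH:5].COC[CH:6]=[O:4]>>COC[C@@H:6]([CH:5]=[C:7]=[CH2:1])[O:4][B:9](OC)OC`

`CO[B:9](OC)[CH2:1][C:7]#[CH:5].[CH2:6]=[O:4]>>CO[B:9](OC)[O:4][CH2:6][CH:5]=[C:7]=[CH2:1]`

The pair shown is made of two reactions of a single class: each time, from left to right as drawn, a propargylboration of an aldehyde, in which the far end of the triple bond takes the carbonyl carbon over a ring of six.

One change between the two: on C6, the methoxymethyl member carries a methoxymethyl group where the hydrogen member carries a hydrogen. Left-hand side, methoxymethyl member: the boron compound, with B9 on C1, two methoxy groups on B9, and C1 joined to C7 of the terminal alkyne C5-C7; beside it methoxyacetaldehyde, with C6 double-bonded to O4. Left-hand side, hydrogen member: that boron compound again, beside formaldehyde. Right-hand side, each member: one molecule, an allene running C5, C7, C1, with C5 bonded to C6, C6 bonded to O4, and O4 bonded to B9, which holds three oxygens. Bond changes, told once for both: C5-C6 and B9-O4 are new on the right, and C1-B9 is gone. C5-C7 drops from a triple to a double bond, C7-C1 rises to a double bond, and O4-C6 drops to a single bond. Where the group sits: directly on C6, an atom whose bonds change, on both sides. On the left, C6 is the carbonyl carbon. On the right, C6 holds C5 and O4; it is a stereocentre as drawn in the methoxymethyl member and a methylene in the hydrogen member.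

What is compared throughout is the electronic reaction energy in the gas phase; one definition serves both members: right-hand side less left-hand side, taken between the separate, relaxed molecules of the two sides; reaction energies are ranked with their signs, the more negative being the lower, and not ranked at 1.0 kcal/mol or less apart; the structures of reactants and products were optimised once, at B3LYP-D3(BJ)/def2-SVP, and both levels use them.

The methoxymethyl member has a reaction energy of -51.0 kcal/mol at B3LYP-D3(BJ)/def2-SVP, the hydrogen member one of -53.0 kcal/mol; the hydrogen member's reaction energy is the lower of the two, by 2.0 kcal/mol.

The methoxymethyl member's reaction energy at B3LYP-D3(BJ)/def2-TZVP amounts to -45.1 kcal/mol, the hydrogen member's to -48.1 kcal/mol: the hydrogen member is lower in reaction energy by 3.0 kcal/mol.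

Subtracting the methoxymethyl member's reaction energy from the hydrogen member's gives the energy of a formal exchange: the hydrogen member's reaction forwards, the methoxymethyl member's backwards.

The shifts from B3LYP-D3(BJ)/def2-SVP to B3LYP-D3(BJ)/def2-TZVP are +5.9 kcal/mol (the methoxymethyl member) and +4.9 kcal/mol (the hydrogen member); that takes the difference from -2.0 kcal/mol to -3.0 kcal/mol: a change of 1.0 kcal/mol.

From 41 reactions of this class 37 pairs were formed and counted: signs aside, the median is 5.3 kcal/mol for a reaction energy's shift and 1.0 kcal/mol for a difference's change, and 2.0 kcal/mol bounds the change in eight pairs out of ten; ranking is possible at B3LYP-D3(BJ)/def2-SVP for 26 pairs: at B3LYP-D3(BJ)/def2-TZVP the ranking comes out the same in 25, opposite in none, too close to call in 1; this pair was itself counted for the class.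

Given a further pair from this class, the difference at B3LYP-D3(BJ)/def2-TZVP can be put equal to the one at B3LYP-D3(BJ)/def2-SVP, a rule that is off by 2.0 kcal/mol or less eight times out of ten; the ranking is kept in 25 of 26 ranked pairs; single reaction energies are shifted at least twice as much, 5.3 kcal/mol against 1.0 kcal/mol in the median; agreement between the two settings is counted; the accuracy of either level is a separate matter.

Held against that rule, this pair's difference changes by 1.0 kcal/mol, within the rule's 2.0 kcal/mol; the ranking is the same both times: the hydrogen member lies lower at B3LYP-D3(BJ)/def2-SVP and at B3LYP-D3(BJ)/def2-TZVP.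

How often such an estimate holds was counted on some computed cases of the class; for further cases it may hold less often.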